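`FC(F)[c:4]1nc[cH:1][n:9][n:3]1.CC(=O)C(C)(C)[C:7]#[CH:8]`

Exam question: starting from the two structures, which bonds change in this step, in what order, and how high is the barrier that the calculation finds?

C4-C8 and C1-C7 have to be made and C4-N3 and N9-C1 have to be broken in `FC(F)[c:4]1nc[cH:1][n:9][n:3]1.CC(=O)C(C)(C)[C:7]#[CH:8]>>CC(=O)C(C)(C)[c:7]1[cH:1]cn[c:4](C(F)F)[cH:8]1.[N:9]#[N:3]`. The structure on the left with the fluorine atoms is a six-membered ring holding three nitrogen atoms and a difluoromethyl group. C4 carries that difluoromethyl group and C1 carries a hydrogen, and the neighbours N3 and N9 form the link between them on one side of the ring. On the other side, C4 and C1 are joined through one ring nitrogen and one ring carbon, and both of these stay in the ring on the right. The other structure on the left is a terminal alkyne. C8 carries a hydrogen, and C7 carries a quaternary carbon with two methyl groups and an acetyl group. The right side shows C4 joined to C8 and C1 joined to C7 in a new ring with one nitrogen atom, and N3 and N9 stand apart as dinitrogen. In that ring C8 stands between C4 and C7, so the carbon with the difluoromethyl group and the carbon with the quaternary substituent are linked through it.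

The step drawn here, read from left to right, is a Diels-Alder reaction of a triazine or pyridazine with an alkyne in which dinitrogen leaves in the same kinetic step. From the saddle point the path followed at this level leads down to the aromatic ring and dinitrogen; at the bicyclic adduct's geometry, far below the saddle point, it crosses a nearly flat shelf, falling only a little, without stopping at a minimum: on this path cycloaddition and loss of dinitrogen are one step.

Three things remain open: the place of the transition state, the height of the barrier and the order of the bonds. For what comes next, the level is B3LYP-D3(BJ)/def2-SVP in the gas phase, the energies are given in electronic energy and a barrier is counted from the complex of the two partners, unless something else is named; the charges are IAO charges and the bond orders are of Wiberg's kind, in the IAO basis.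

Where does the transition state lie on the path? The transition state comes at 14% of the stretch of the path in which the bonds change. Take the atom pairs C4 with C8 and C1 with C7 there, and the ring bonds C4-N3 and N9-C1: once 14% of the stretch of the path in which the bonds change lies behind, the electronic energy at B3LYP-D3(BJ)/def2-SVP in the gas phase has come to 23.5 kcal/mol above the complex of the two partners; C4-C8 measures 2.12 Å (bond order 0.36), C1-C7 measures 2.27 Å (0.30), C4-N3 measures 1.38 Å (1.22), N9-C1 measures 1.37 Å (1.29).

How high is the barrier at the saddle point? The calculation gives a barrier of 23.5 kcal/mol in electronic energy above the complex of the two partners at B3LYP-D3(BJ)/def2-SVP in the gas phase. Beside it stands a barrier of 25.4 kcal/mol in electronic energy above the complex of the two partners at ωB97M-V/def2-TZVP//B3LYP-D3(BJ)/def2-SVP in the gas phase.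

How far have the four bonds come at the transition state? The four forming and breaking bonds have made 19% of their change in bond order at the transition state, on average: by that measure (under 40% early, over 60% late) it is early; where it lies on the way, in per cent of the stretch, is another measure.

Do the bonds change together or one after the other? Along the path C4-N3 lags behind C4-C8, and along the path C1-C7 changes before N9-C1. In the ring, along the path C4-N3 and N9-C1 change together. The path runs in two stages through a single transition state, with no minimum between them.

Now turn to the breaking bonds C4-N3 and N9-C1: once 98% of the stretch of the path in which the bonds change lies behind, the electronic energy at B3LYP-D3(BJ)/def2-SVP in the gas phase has come to 63.7 kcal/mol below the complex of the two partners; C4-C8 measures 1.41 Å (bond order 1.31), C1-C7 measures 1.42 Å (1.32), C4-N3 measures 2.25 Å (0.10), N9-C1 measures 2.31 Å (0.10). Here the point at 98% of that stretch is not the path's end: its energy stands 32.1 kcal/mol above the minimum at the product end of the path. The step has a reaction energy of -95.8 kcal/mol in electronic energy between the minima at the two ends of the path at B3LYP-D3(BJ)/def2-SVP in the gas phase.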